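`CO/[CH:3]=[CH:4]/[CH:8]=[CH2:2].N#C[C:1](C#N)=[CH2:7]`

The one change between the two structures is the group on C3: methoxy in `C=C/C=C/OC`, methyl in `C=C/C=C/C`. The partner in both reactions is `C=C(C#N)C#N`, and everything else stays as it is. With the reacting atoms labelled, the methoxy reaction is `CO/[CH:3]=[CH:4]/[CH:8]=[CH2:2].N#C[C:1](C#N)=[CH2:7]>>CO[C@H:3]1[CH:4]=[CH:8][CH2:2][C:1](C#N)(C#N)[CH2:7]1`, and the methyl reaction is drawn the same way with the other group on C3. Two bonds form, C2-C1 and C3-C7, and the product holds a six-membered ring through C3, C4, C8, C2, C1 and C7. C8-C4 gains double-bond character, while C4-C3 drops to a single bond, and so do C2-C8 and C1-C7. The changed group sits directly on an atom that gains a bond, C3, and C2 at the other end of the four-carbon chain carries no group.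

What does swapping methyl for methoxy do to the barrier? What does it do to each of the two new bonds at the transition state, and to where the step ends?

Unless something else is named, barriers are counted from the separated molecules and given in electronic energy, in the gas phase, at ωB97M-V/def2-TZVP//B3LYP-D3(BJ)/def2-SVP. In the computed energies, from the methyl member to the methoxy member the barrier in electronic energy above the separated molecules at ωB97M-V/def2-TZVP//B3LYP-D3(BJ)/def2-SVP in the gas phase goes up by 2.1 kcal/mol, from 13.9 kcal/mol to 16.0 kcal/mol.

Now the two transition states, each with the reacting atoms in a ring of six. Bond orders are Wiberg bond orders in the IAO basis, at B3LYP-D3(BJ)/def2-SVP. As for the position on the path, the transition state is early in both members.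

The group stands on C3. The bond to ask about next is C3-C7, the one that C3 itself makes. How does it stand against C2-C1 in each member? At the transition state of the methoxy member, C3-C7 is further along than C2-C1, and C3-C7 is further along than C2-C1 at the transition state of the methyl member. Set side by side, the two members are about the same in the mean share of their change in bond order that the two forming bonds have made and the share of its change in bond order that C3-C7 has made, all at the transition state.

The other bond is C2-C1, at the end of the chain that carries no group. In the calculation, the share of its change in bond order that C2-C1 has made at the transition state of the methoxy member, 29%, is larger than that at the transition state of the methyl member, 22%. How evenly do the two new bonds grow? Across the two optimised structures, the synchronicity at the transition state of the methoxy member, 0.76, is larger than that at the transition state of the methyl member, 0.62.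

Where does the step end? For the finished ring, the reaction energy in electronic energy between the separate, relaxed molecules of the two sides at ωB97M-V/def2-TZVP//B3LYP-D3(BJ)/def2-SVP in the gas phase for the methoxy member, -41.7 kcal/mol, is higher than that for the methyl member, -46.4 kcal/mol. How far does the effect on the barrier hang on the method? On the same structures, the barrier in electronic energy above the separated molecules at B3LYP-D3(BJ)/def2-SVP in the gas phase for the methoxy member, 10.3 kcal/mol, is higher than that for the methyl member, 7.8 kcal/mol.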